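The drawn molecule is `COC(=O)C1=C(C)NC(C)=C(C(=O)OC)[CH:8]1[c:3]1c[nH][n:1][c:4]1-[c:2]1[cH:7]c(Cl)s[c:9]1[Cl:5]`. Start at the methyl ester at the head of the drawing. It sits on a dihydropyridine ring that also carries a second methyl ester, two methyl groups and a ring nitrogen bearing hydrogen. The saturated ring carbon of that ring, which bears H8, is bonded to C3 of a pyrazole. Next along the pyrazole comes C4, and C4 is bonded to C2 of a thiophene with two chlorine substituents. The moving part is the bond C4-C2, the single link between the aromatic rings. No bond forms or breaks: this is the passage of two linked aromatic rings through one plane. Next to the axis, N1 is bare, C3 bears a branched alkyl carbon, C7 bears a hydrogen and C9 bears a chlorine. OrbMol v2 (a neural network potential) provided energies and structures. In the flat form C3 lines up with C7, and N1 with C9. A second flat form, C3 beside C9, was left out.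

Working blind from the drawing, the forecaster saw each ring as having one crowded flank, with the dihydropyridine on the pyrazole side and the chlorine on the thiophene side. It judged the computed flat form the sensible one, setting the bulky group against the small hydrogen and the bare nitrogen against the chlorine. Even so, it counted two penalties: the saturated carbon pressing on H7, with H8 probably turned inward and the ester-bearing ring carbons straddling the plane, and N1 meeting Cl5 lone pair to lone pair, a repulsive contact eased by the absence of any atom attached to that nitrogen. It reasoned that the wide exterior angles of these rings relieved part of the crowding, and that conjugation repaid only a little at planarity. It also weighed an attraction between the thiophene face and the ester-bearing ring, a contact enjoyed by the twisted minimum and lost on flattening. From these reasons it pictured a start strongly twisted yet short of perpendicular. It settled on a moderate barrier, with each flank contributing its share.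

The potential approximates ωB97M-V in def2-TZVPD. What path does the rotation take? The twist about C4-C2 moves from about 45° through 0° at the top to about 45°. The guess for the twist at the start, 65°, lay about 20° too wide. The torsion angle C3-C4-C2-C9 measures 180° at the top. What happens to the framework around the axis? C4-C2 keeps the value 1.47 Å from start to end, and the angle C4-C2-C9 is 126° at all three points. Which contacts mark the passage? Where C3 passes C7, the nearest approach is H8···H7 at 1.78 Å. At the top, where N1 meets C9, N1···Cl5 is down to 2.97 Å. What does the rotation cost? Numbers mean gas-phase electronic energy, counted from the starting minimum. The rotation requires a barrier of 4.0 kcal/mol. The barrier belongs to one starting conformer. End minus start is 0.1 kcal/mol, too little to call one the lower. The guess of 8.0 kcal/mol for the barrier was 4.0 kcal/mol too high.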